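A: Start with `CC1(C)C[C:5](C)(C)[C:6]1(N)[OH:3]` as drawn. C6 is a ring carbon of a four-membered carbon ring and bears both an amino group and the hydroxyl group O3-H3. Its ring neighbour C5 is quaternary and carries two methyl groups. The other ring neighbour of C6 has two methyl groups as well, and a methylene closes the ring.

B: And the product?

A: `C[CH:5](C)CC(C)(C)[C:6](N)=[O:3]`, an open chain. C5-C6 breaks, so the ring opens. O3-H3 breaks and C5-H3 forms, which leaves C5 as a carbon with one hydrogen and two methyl groups. C6-O3 rises to a double bond, and with the amino group still on C6 that end is a primary amide.

B: So H3 passes from O3 to C5 while C5 leaves C6. Which atoms take part at the saddle point?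

A: C5, C6, O3 and H3. At the transition state the reacting atoms form a ring of four atoms.

B: Then the open questions. How high is the barrier for such a hydrogen shift? And how far does the number depend on the level that is asked?

A: The convention comes before any energy: what follows is electronic energy at B3LYP-D3(BJ)/def2-SVP in the gas phase wherever nothing else is named, with each barrier counted from the minimum at the reactant end of the path. The saddle point and the minima on both sides were optimised at that level, and every other level is a single point on those structures.

B: Begin with the geometry's own level.

A: There the calculation finds a barrier of 52.3 kcal/mol in electronic energy above the minimum at the reactant end of the path at B3LYP-D3(BJ)/def2-SVP in the gas phase. The step ends at a reaction energy of -31.4 kcal/mol in electronic energy between the minima at the two ends of the path at B3LYP-D3(BJ)/def2-SVP in the gas phase.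

B: What does the dispersion term do to the barrier?

A: The single points for that question give a barrier of 52.1 kcal/mol in electronic energy above the minimum at the reactant end of the path at B3LYP/def2-SVP//B3LYP-D3(BJ)/def2-SVP in the gas phase. Put as a difference, at B3LYP-D3(BJ)/def2-SVP, in electronic energy, the D3(BJ) dispersion term moves the barrier, counted from the minimum at the reactant end of the path, by 0.2 kcal/mol, which counts as about the same.

B: And the reaction energy there?

A: It comes out as a reaction energy of -32.6 kcal/mol in electronic energy between the minima at the two ends of the path at B3LYP/def2-SVP//B3LYP-D3(BJ)/def2-SVP in the gas phase.

B: Now the next level by name.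

A: The single points yield a barrier of 58.2 kcal/mol in electronic energy above the minimum at the reactant end of the path at M06-2X/def2-TZVP//B3LYP-D3(BJ)/def2-SVP in the gas phase. Against the geometry's own level, in electronic energy in the gas phase, the change from B3LYP-D3(BJ)/def2-SVP to M06-2X/def2-TZVP//B3LYP-D3(BJ)/def2-SVP raises the barrier, counted from the minimum at the reactant end of the path, by 5.9 kcal/mol. For the two ends of the path this level has a reaction energy of -28.7 kcal/mol in electronic energy between the minima at the two ends of the path at M06-2X/def2-TZVP//B3LYP-D3(BJ)/def2-SVP in the gas phase.

B: One level remains.

A: Its values are a barrier of 57.4 kcal/mol in electronic energy above the minimum at the reactant end of the path at ωB97M-V/def2-TZVP//B3LYP-D3(BJ)/def2-SVP in the gas phase and a reaction energy of -28.2 kcal/mol in electronic energy between the minima at the two ends of the path at ωB97M-V/def2-TZVP//B3LYP-D3(BJ)/def2-SVP in the gas phase.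

B: And its shift?

A: For the same saddle point, in electronic energy in the gas phase, the change from B3LYP-D3(BJ)/def2-SVP to ωB97M-V/def2-TZVP//B3LYP-D3(BJ)/def2-SVP raises the barrier, counted from the minimum at the reactant end of the path, by 5.1 kcal/mol.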